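Let us put `C[N:7](C)[N:5](O)[O:1][CH2:4]C` on the board and begin where the forecaster begins. The forecaster thought of an ethyl carbon sliding from oxygen to the amine nitrogen inside one molecule. As drawn, C4 sits on O1, O1 sits on N5, and N5 carries both a hydroxyl group and the dimethylamino nitrogen N7. On the product side we have `C[N:7](C)[CH2:4]C` and `O[N:5]=[O:1]`. So C4-N7 forms, C4-O1 breaks and N5-N7 breaks, and the reacting atoms C4, O1, N5 and N7 make a ring of four at the saddle point.

The forecaster reasoned that the amine nitrogen is tied to the atom anchoring the leaving oxygen. It reasoned that this tether would keep the nitrogen from reaching the carbon from the rear, so the carbon would be partly bonded to two heteroatoms on one side. A shift of that kind was expected to cost more than a free displacement. The forecaster argued that the release of energy should pull the transition state toward the reactant side, but that the four-membered arrangement and the stretching of two bonds at once would hold it back. Its guess for the position was therefore central. It pictured a stretched breaking bond to oxygen, and it expected the forming bond to nitrogen to be somewhat longer than that.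

Now we turn to the optimised saddle point, and we start with geometry. For the new bond to nitrogen we find a C4-N7 distance of 2.28 Å at the transition state, against a C4-N7 distance of 1.45 Å at the product end of the path. The blind forecast of 2.10 Å for C4-N7 at the transition state came out 0.18 Å too short. The partner bond on the oxygen side starts from a C4-O1 distance of 1.44 Å at the reactant end of the path, and the saddle point has a C4-O1 distance of 2.28 Å at the transition state. On this second distance, the forecast of 1.98 Å for C4-O1 came out 0.30 Å too short. The third bond of the ring is the one between the two nitrogens, and here the structure shows an N5-N7 distance of 1.46 Å at the reactant end of the path and an N5-N7 distance of 1.43 Å at the transition state. The vibration that carries the molecule over the top has a single imaginary frequency of 352i cm-1; within it, C4-O1 makes up 53% of the stretching of the three forming and breaking bonds in the imaginary mode, and N5-N7 makes up 0% of the stretching of the three forming and breaking bonds in the imaginary mode.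

Next we ask how far each bond has come, and for that we need a convention: charges are IAO charges and bond orders are Wiberg bond orders in the IAO basis, at B3LYP-D3(BJ)/def2-SVP. For the oxygen side, C4-O1 has made 63% of its change in bond order at the transition state. For the nitrogen side, C4-N7 has made 33% of its change in bond order. Between the nitrogens, N5-N7 has made -1% of its change in bond order. The remaining ring bond shows a bond order of 1.25 for N5-O1. Pooling the bonds, on average the three forming and breaking bonds stand at 32% of their change in bond order. Where the saddle point lies on the path is the question that comes with these figures, and the blind forecast that the transition state would be central does not hold: this is an early transition state.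

The height of the climb is what remains on our board. Before we write an energy down, we fix the terms: energies are given in electronic energy at ωB97M-V/def2-TZVP//B3LYP-D3(BJ)/def2-SVP in the gas phase, unless something else is named, and a barrier is counted from the minimum at the reactant end of the path. The end points of the path are separated by a reaction energy of -21.9 kcal/mol in electronic energy between the minima at the two ends of the path at ωB97M-V/def2-TZVP//B3LYP-D3(BJ)/def2-SVP in the gas phase. For the climb itself the calculation gives a 58.6 kcal/mol barrier in electronic energy above the minimum at the reactant end of the path at ωB97M-V/def2-TZVP//B3LYP-D3(BJ)/def2-SVP in the gas phase. Set beside that number, the blind forecast of 37.0 kcal/mol for the barrier in electronic energy above the minimum at the reactant end of the path at ωB97M-V/def2-TZVP//B3LYP-D3(BJ)/def2-SVP in the gas phase came out 21.6 kcal/mol too low.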